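`CC[C:5](=[O:1])/[CH:2]=[C:4](/C)[O:6][C:9](=O)OC(C)C`

The job is one bond to make and one to break, both at C9, in `CC[C:5](=[O:1])/[CH:2]=[C:4](/C)[O:6][C:9](=O)OC(C)C>>CC/[C:5]([O:1][C:9](=O)OC(C)C)=[CH:2]/[C:4](C)=[O:6]`. The starting material is an enol carbonate of an unsymmetrical diketone. Its free carbonyl is a ketone: C5 carries an ethyl group and is double-bonded to O1. From C5 the chain runs through C2, a vinyl carbon with one hydrogen, to C4, which carries a methyl group and is double-bonded to C2. C4 also holds O6, the enol oxygen, and O6 is tied to C9, the carbonate carbon. C9 has its own carbonyl oxygen and an isopropoxy group. In the reaction O1-C9 forms and O6-C9 breaks, handing the isopropoxycarbonyl group from O6 over to O1. The chain between the two oxygens rearranges its bonds: O1-C5 drops to a single bond, C5-C2 rises to a double bond, C2-C4 drops to a single bond, and C4-O6 rises to a double bond. In the product C5, with its ethyl group, now bears the carbonate oxygen O1, and C4 is the carbonyl carbon of a methyl ketone.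

34 reactions that we have computed ourselves make up a card (the numbers of one class's reactions, counted together) of this reaction's class: each is, as drawn, a 1,5-shift of an acyl group between the two oxygens of an enol ester of a 1,3-dicarbonyl compound; these reactions all start from an enol ester, carbonate, thiocarbonate or carbamate formed at the acetyl group of a 1,3-diketone or the formyl group of a 3-oxoaldehyde. Energies are electronic energies at ωB97M-V/def2-TZVP//B3LYP-D3(BJ)/def2-SVP in the gas phase; a barrier counts from the minimum at the reactant end of the path. From 13.8 kcal/mol to 17.5 kcal/mol run the middle eight tenths of the card's barriers; the median of all is 14.8 kcal/mol. Estimating each member by the median of all the others gives a mean absolute error of 1.5 kcal/mol, and 71% of the members come out within two kcal/mol. Without this reaction in the count the card's median, its estimate, is 14.8 kcal/mol. This reaction's own calculation finds a barrier of 17.5 kcal/mol. Of the card's barriers eight in ten fill a range, and this one lies at its upper edge, within 0.1 kcal/mol of that end. Estimate and calculation lie 2.7 kcal/mol apart, the estimate too low; on the mean the card errs by 1.5 kcal/mol, so this miss is the larger. At the saddle point, eight of ten of the card's reactions show O1-C9 at 1.71 Å to 1.79 Å; estimate 1.76 Å, calculation 1.75 Å; eight of ten of the card's reactions show O6-C9 at 1.70 Å to 1.80 Å; estimate 1.76 Å, calculation 1.74 Å.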